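`C[S:8][O:1][C:5](C)(C)[C:4]#[C:6]c1ccc(C#N)cc1`

Which quantity changes along with the barrier when the group on C6 is varied in one and the same rearrangement?

The position that varies is C6, and four groups are tried there: 4-cyanophenyl, pentafluorophenyl, phenyl and isobutyl. C6 is one end of a carbon-carbon triple bond and C4 is the other end. C4 is bonded to C5, a carbon that also carries two methyl groups and O1. O1 is bonded to S8, and S8 carries a methyl group. The 4-cyanophenyl member as drawn is `CSOC(C)(C)C#Cc1ccc(C#N)cc1`, and its reaction, with the reacting atoms labelled, is `C[S:8][O:1][C:5](C)(C)[C:4]#[C:6]c1ccc(C#N)cc1>>C[S@:8](=[O:1])[C:6](c1ccc(C#N)cc1)=[C:4]=[C:5](C)C`.

All four members share this change of bonds. C6-S8 forms and C5-O1 breaks, in the same step, and S8 stays bonded to O1 in the drawing. The atoms S8, O1, C5, C4 and C6 form a ring of five atoms at the transition state. O1-S8 rises to a double bond and C4-C5 rises to a double bond. C6-C4 is drawn triple in the reactant and double in the product. The product of the 4-cyanophenyl member is `C[C:5](C)=[C:4]=[C:6](c1ccc(C#N)cc1)[S@:8](C)=[O:1]`, with C6, C4 and C5 in a row joined by two double bonds.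

What differs sits on C6 alone: directly on the carbon that takes up the new bond to S8, and two bonds away from C5, the carbon that gives up O1. Three members have a six-membered carbon ring attached to C6 through a ring carbon. In the phenyl member, `C[S:8][O:1][C:5](C)(C)[C:4]#[C:6]c1ccccc1`, the ring bears no further group. The 4-cyanophenyl member has one cyano group at the ring position opposite the bond to C6. The pentafluorophenyl member, `C[S:8][O:1][C:5](C)(C)[C:4]#[C:6]c1c(F)c(F)c(F)c(F)c1F`, has a fluorine atom on each of the five other ring carbons. The isobutyl member, `C[S:8][O:1][C:5](C)(C)[C:4]#[C:6]CC(C)C`, stands apart as drawn: C6 is attached to a methylene carbon, and that carbon to a branching carbon with two methyl groups.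

Two questions are open. Does a change on the ring alter the barrier, and where does the isobutyl member land beside the members with a ring?

For what comes next, unless something else is named, an energy here is an electronic energy at ωB97M-V/def2-TZVP on geometries from B3LYP-D3(BJ)/def2-SVP in the gas phase and a barrier is counted from the minimum at the reactant end of the path. Set the member with the cyano group beside the member with the fluorine atoms: the barrier in electronic energy above the minimum at the reactant end of the path at ωB97M-V/def2-TZVP//B3LYP-D3(BJ)/def2-SVP in the gas phase for the pentafluorophenyl member, 23.1 kcal/mol, is higher than that for the 4-cyanophenyl member, 21.2 kcal/mol. Then the phenyl member goes beside the isobutyl member: the barrier in electronic energy above the minimum at the reactant end of the path at ωB97M-V/def2-TZVP//B3LYP-D3(BJ)/def2-SVP in the gas phase for the phenyl member, 21.7 kcal/mol, and that for the isobutyl member, 22.6 kcal/mol, are about the same. Across the four, the calculation arrives at a range of 1.9 kcal/mol between the lowest and the highest value of the barrier in electronic energy above the minimum at the reactant end of the path at ωB97M-V/def2-TZVP//B3LYP-D3(BJ)/def2-SVP in the gas phase in the series.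

Does the reaction energy go along with these barriers? Each member has its own value here. The cyano-bearing ring comes with a reaction energy of -0.6 kcal/mol in electronic energy between the minima at the two ends of the path at ωB97M-V/def2-TZVP//B3LYP-D3(BJ)/def2-SVP in the gas phase for the 4-cyanophenyl member. Beside it stands a reaction energy of 0.5 kcal/mol in electronic energy between the minima at the two ends of the path at ωB97M-V/def2-TZVP//B3LYP-D3(BJ)/def2-SVP in the gas phase for the pentafluorophenyl member. Next comes a reaction energy of -0.3 kcal/mol in electronic energy between the minima at the two ends of the path at ωB97M-V/def2-TZVP//B3LYP-D3(BJ)/def2-SVP in the gas phase for the phenyl member. Alongside these stands a reaction energy of 1.2 kcal/mol in electronic energy between the minima at the two ends of the path at ωB97M-V/def2-TZVP//B3LYP-D3(BJ)/def2-SVP in the gas phase for the isobutyl member.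

Now the lengths at the saddle point, one bond at a time. What of the new bond, at the carbon that carries the varied group? For C6-S8, in rising order of the length of C6-S8 at the transition state: the isobutyl member, 2.38 Å, and the 4-cyanophenyl member, 2.39 Å, and the phenyl member, 2.39 Å, about the same; the pentafluorophenyl member, 2.43 Å. And what of the bond that breaks at C5? For C5-O1, in rising order of the length of C5-O1 at the transition state: the pentafluorophenyl member, 1.92 Å, and the 4-cyanophenyl member, 1.93 Å, about the same; the phenyl member, 1.97 Å; the isobutyl member, 2.01 Å.

How far the bonds have changed is a question for the bond order, and bond orders are Wiberg bond orders in the IAO basis, at B3LYP-D3(BJ)/def2-SVP. How far have C6-S8 and C5-O1 come on average in each member? The two forming and breaking bonds have made 49% of their change in bond order on average at the transition state of the 4-cyanophenyl member, and the two forming and breaking bonds have made 48% of their change in bond order on average at the transition state of the pentafluorophenyl member. The two forming and breaking bonds have made 50% of their change in bond order on average at the transition state of the phenyl member, and the two forming and breaking bonds have made 52% of their change in bond order on average at the transition state of the isobutyl member.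

How evenly do the two bonds change? In the calculation, the saddle points carry a synchronicity of 0.89 at the transition state of the 4-cyanophenyl member and a synchronicity of 0.88 at the transition state of the pentafluorophenyl member. The remaining pair carries a synchronicity of 0.86 at the transition state of the phenyl member and a synchronicity of 0.84 at the transition state of the isobutyl member.

Where along the path does the saddle point lie? The transition state is central in all four members. By experiment this kind of rearrangement runs downhill, even where a calculation makes it uphill: in solution, propargylic sulfenates as a rule turn wholly into the allenyl sulfoxides.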